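The ring of atoms in which the bonds change has six members at the saddle point, in the step drawn as `C[CH:1]=[CH2:7].N[CH:4](O)[CH3:2]>>N[C:4](O)=[CH2:2].C[CH2:1][CH3:7]`. In this step two carbon-hydrogen bonds form, two carbon-hydrogen bonds break, a carbon-carbon single bond becomes a double bond and a carbon-carbon double bond becomes a single bond; the steps of its class, steps that start from two molecules, taken from a public data set and computed anew, all share this pattern of bonds between the same elements. Of a structure only the changing bonds, and which of them have an atom in common, decide on membership; 10 non-hydrogen atoms is the largest member's size.

One reactant is propene, whose double bond joins C1 and C7. C1 bears a methyl group and one hydrogen, and C7 is a methylene end with two hydrogens. In the other reactant a single bond joins C4 and C2. C4 bears an amino group, a hydroxyl group and the hydrogen H4, and C2 is a methyl carbon with H2 among its three hydrogens. At the saddle point the ring of reacting atoms runs C1, C7, H2, C2, C4, H4 and back to C1. On one side of the ring the H4-C4 bond breaks and the C1-H4 bond forms. On the other side the H2-C2 bond breaks and the C7-H2 bond forms. In the same step C4-C2 rises to a double bond and C1-C7 drops to a single bond. One product has C4 carrying the amino and hydroxyl groups on a double bond to the methylene end C2, and the other is propane, in which C1 is now a methylene carbon and C7 a methyl carbon.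

In this class two molecules meet at the saddle point; its barriers here are measured from the separated molecules, at B3LYP-D3(BJ)/def2-SVP, on that level's own geometries and harmonic frequencies, each gas ideal at 1 atm, 298.15 K. Zero-point energy, thermal enthalpy and entropy all change on the way up; the first two changes, and minus the temperature times the third, make the electronic barrier a free energy of activation. For this step the calculation gives 44.1 kcal/mol in electronic energy and 52.6 kcal/mol in free energy: its correction is +8.5 kcal/mol. Taken alone the entropy term amounts to +12.5 kcal/mol; joining two freely moving molecules into one unit at the saddle point trades translation and rotation for vibration. Among 74 steps of this class the correction runs from +7.2 kcal/mol to +9.0 kcal/mol in four cases of five, with +8.1 kcal/mol as its median; the step told here lies inside that range. For a further step of the class: its electronic barrier plus 8.1 kcal/mol, margin 0.9 kcal/mol: enough in at least four of five counted steps. Here: 52.2 kcal/mol by the sum, 52.6 kcal/mol by the calculation: 0.4 kcal/mol apart, inside the margin. On the same geometries the more reliable ωB97M-V/def2-TZVP gives this step an electronic barrier of 54.7 kcal/mol.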